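`C[N:3]([CH:6]=[O:2])[SiH:4](C)C>>C/[N:3]=[CH:6]/[O:2][SiH:4](C)C`

`C[N:3]([C:6](c1cccc([N+](=O)[O-])c1)=[O:2])[SiH:4](C)C>>C/[N:3]=[C:6](\c1cccc([N+](=O)[O-])c1)[O:2][SiH:4](C)C`

The pair shown is made of two reactions of a single class: from left to right as drawn, a 1,3-shift of a silyl group from nitrogen to oxygen each time.

One group separates the two structures: on C6, the hydrogen member carries a hydrogen atom and the 3-nitrophenyl member a 3-nitrophenyl group. On the left-hand side of each reaction, N3 is bonded to three atoms: a methyl carbon, C6 and Si4. C6 carries a double bond to O2, and Si4 bears two methyl groups and one hydrogen atom. The right-hand side of each reaction is an isomer of the left-hand side. Si4-O2 forms and Si4-N3 breaks, so the silyl group stands on O2 and N3 is left with the methyl carbon and C6 as its neighbours. N3-C6 rises to a double bond and C6-O2 drops to a single bond. The changed group stands on C6 on both sides of each reaction, and C6 is itself an atom whose bonds change, bonded to N3 and to O2. Si4 stands two bonds from C6 on each side, through N3 on the left-hand side and through O2 on the right-hand side. In the 3-nitrophenyl member, C6 is bonded to a carbon of the benzene ring, and the nitro group stands on the ring carbon two ring bonds from that atom. The nitrogen atom of the nitro group is thus four bonds from C6.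

Two reaction energies within 1.0 kcal/mol of each other are too close to call; otherwise the more negative one is named as the lower; for both members the reaction energy is taken between the reactant and the product, each at its lowest located minimum, right-hand side less left-hand side; only the medium changes; the reaction energies stay electronic and at B3LYP-D3(BJ)/def2-SVP; in the solvent model no structure is relaxed again: reactants and products stand as optimised in the gas phase. The hydrogen member's reaction energy in the gas phase amounts to 4.7 kcal/mol, the 3-nitrophenyl member's to 3.4 kcal/mol, so that the 3-nitrophenyl member lies 1.3 kcal/mol lower. In a conductor-like polarizable continuum model of acetonitrile, 6.7 kcal/mol is computed as the reaction energy of the hydrogen member, 5.9 kcal/mol as that of the 3-nitrophenyl member; the two differ by 0.8 kcal/mol: too close to call. Run the 3-nitrophenyl member's reaction forwards and the hydrogen member's backwards, on paper: the energy of that exchange is the 3-nitrophenyl member's reaction energy less the hydrogen member's. The hydrogen member's reaction energy shifts by +2.0 kcal/mol between the gas phase and the conductor-like model of acetonitrile; the 3-nitrophenyl member's shifts by +2.5 kcal/mol; the difference reads -1.3 kcal/mol in the gas phase and -0.8 kcal/mol in the conductor-like model of acetonitrile and so changes by 0.5 kcal/mol. From 160 reactions of this class 216 pairs were formed and counted: the median shift of a reaction energy is 2.0 kcal/mol in size, the median change of a difference 0.4 kcal/mol; eight in ten differences change by 0.6 kcal/mol or less; 95 pairs can be ranked in the gas phase, and in the conductor-like model of acetonitrile the ranking is unchanged in 68, reversed in none and lost, as too close, in 27; that count includes this pair. For a pair of the class that was not counted, estimate the difference in the conductor-like model of acetonitrile by the one in the gas phase; eight times out of ten the two lie within 0.6 kcal/mol; the ranking is kept in 68 of 95 ranked pairs; for a single reaction energy the median shift is 2.0 kcal/mol, two times the difference's 0.4 kcal/mol or more; the accuracy of the continuum model is not what these counts test. In this pair the difference changes by 0.5 kcal/mol, within the rule's 0.6 kcal/mol; the ranking that can be given in the gas phase, with the 3-nitrophenyl member lower, is too close to call in the conductor-like model of acetonitrile.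

How often such an estimate holds was counted on some computed cases of the class; for further cases it may hold less often.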